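Which bonds change when this boron compound meets this aldehyde?

Begin with the groups on the reacting atoms in `C1CO[B:6]([CH2:7][CH:3]=[CH2:2])O1.C=C[CH:8]=[O:9]>>C=C[C@@H:8]([CH2:2][CH:3]=[CH2:7])[O:9][B:6]1OCCO1`. The step drawn here, read from left to right, is an allylboration of an aldehyde. In `[CH2:2]=[CH:3][CH2:7][B:6]1OCCO1`, B6 bears C7 and two oxygens, and those oxygens belong to a five-membered ring with B6 and two carbons. C7 is a methylene carbon joined to C3, and C3 carries a double bond to the terminal methylene C2. In `C=C[CH:8]=[O:9]`, the aldehyde carbon C8 bears a hydrogen and a vinyl group and is double-bonded to O9. Between the two molecules, C2-C8 forms and B6-O9 forms, while C7-B6 breaks. Along the three-carbon chain, C2-C3 drops to a single bond and C3-C7 rises to a double bond. O9-C8 drops to a single bond. At the saddle point the reacting atoms form a ring of six atoms, in a boat shape. New in `[CH2:7]=[CH:3][CH2:2][C@H:8](C=C)[O:9][B:6]1OCCO1` is a stereocentre at C8, which bears C2, O9, the vinyl group and a hydrogen; B6 bears O9 where it bore C7, and C7 is now a terminal methylene.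

Both barriers count from the separated molecules, at B3LYP-D3(BJ)/def2-SVP in the gas phase, with geometries and harmonic frequencies of that level; in this class two molecules meet at the saddle point. The energy that vibrations keep at absolute zero, the zero-point energy, differs between starting point and saddle point: that difference is added to the electronic barrier. With zero-point energy the barrier of this step reads 9.2 kcal/mol, in electronic energy 7.4 kcal/mol: they differ by the correction, +1.8 kcal/mol. +1.9 kcal/mol is the median correction over 56 of the class's steps, and +1.4 kcal/mol to +2.4 kcal/mol holds four in five of them; the step told here lies inside that range. With only the electronic barrier of a further step in hand: add 1.9 kcal/mol, keep 0.5 kcal/mol as margin; at least four of five counted steps lay inside. This step's own sum, 9.3 kcal/mol, misses the computed 9.2 kcal/mol by 0.1 kcal/mol: inside the margin. With the geometries unchanged, a better level, ωB97M-V/def2-TZVP, gives this step an electronic barrier of 15.0 kcal/mol.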